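Which bonds have to be made and broken when these two molecules become one, `C[c:3]1[n:6][n:1][cH:5][n:11][n:10]1.N#CC[CH:4]=[CH2:9]>>C[C@@:3]12[N:6]=[N:1][C@@H:5]([N:11]=[N:10]1)[C@H:4](CC#N)[CH2:9]2`?

As drawn, from left to right, this step is a Diels-Alder reaction of an azine with an alkene or allene.

Two bonds have to be made, C3-C9 and C5-C4, and they are the new bonds of the product side. As drawn, no two bonded atoms are parted; what is gone is the second link within multiple bonds. C9-C4 drops to a single bond. In the ring, C3-N6, C3-N10, N1-C5 and N11-C5 each drop to a single bond, while N6-N1 rises to a double bond and N10-N11 rises to a double bond.

The left side starts with a tetrazine, a six-membered ring of four nitrogens, N6, N1, N11 and N10, and two carbons, C3 and C5. C3 carries a methyl group and C5 carries a hydrogen. The other molecule is a terminal alkene, with C9 as its methylene end and C4 as its inner carbon; C4 bears a methylene that holds the cyano group. The new bonds pair the methyl-bearing C3 with the methylene end C9, and the hydrogen-bearing C5 with the substituted C4. The right side is one bicyclic molecule: C3 and C5 are its bridgeheads, linked by three bridges of two atoms each, N6-N1, N10-N11 and C9-C4. The drawing fixes the configuration at C3, C5 and C4.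

In this class two molecules become one; the level is B3LYP-D3(BJ)/def2-SVP in the gas phase, for geometries and harmonic frequencies too; each reaction energy is the difference between the separate, relaxed molecules of the two sides: what the product side has, less what the reactant side has. This step has an electronic reaction energy of -22.6 kcal/mol; with zero-point energy it stands at -18.0 kcal/mol: a correction of +4.6 kcal/mol. The correction is a change in zero-point energy, the energy that every vibration keeps even at absolute zero: two molecules end as one, so free motion has turned into further vibrations, and the product side holds more zero-point energy. Leaving the class aside and counting all 22,029 computed steps in which two molecules become one, none larger than 28 non-hydrogen atoms, around a median of +4.5 kcal/mol, four in five of the corrections lie from +3.4 kcal/mol to +5.6 kcal/mol; for a similar step of a class not counted here: add 4.5 kcal/mol to its electronic reaction energy; margin 1.1 kcal/mol. That count is mostly of cycloadditions, though, and a whole class of any kind can lie outside its margin. For the 586 steps counted in this class alone the correction has a median of +4.1 kcal/mol and spans +3.6 kcal/mol to +4.6 kcal/mol in four cases of five; this step's own correction lies at the upper end of that range. To estimate the reaction energy with zero-point energy of a further step of this class, add 4.1 kcal/mol to its electronic reaction energy and allow 0.5 kcal/mol, as far as that range reaches from the median; such a margin covers the correction alone and says nothing of how accurate either reaction energy is. This step by the coarser rule: -18.1 kcal/mol, against -18.0 kcal/mol from the calculation, a gap of 0.1 kcal/mol, inside that rule's margin of 1.1 kcal/mol. The class's rule on this step: -22.6 kcal/mol plus 4.1 kcal/mol gives -18.5 kcal/mol, 0.5 kcal/mol from the computed -18.0 kcal/mol, inside the class's margin of 0.5 kcal/mol; the nearer estimate is the coarser one.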